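`C[C:9]#[N+:10][N-:5][C:6](c1cccc(C#N)c1)=[C:4](C)[CH3:8]`

On C4, the far carbon of the vinyl group, stand two methyl groups, and one of them, C8, bears the reacting hydrogen H8; C6, next to C4, carries a phenyl ring with a cyano group meta to the point of attachment, and C9, at the other end of the nitrile imine, carries a methyl group: `C[C:9]#[N+:10][N-:5][C:6](c1cccc(C#N)c1)=[C:4](C)[CH3:8]>>C/[CH:9]=[N:10]/[N:5]=[C:6](/c1cccc(C#N)c1)[C:4](C)=[CH2:8]`.

As drawn, from left to right, this step is a [1,6] shift of hydrogen from a methyl group, cis to the dipole on the far carbon of the vinyl group, to the nitrile carbon of an N-vinyl nitrile imine, giving an azine. This shift is one of two rival steps of this nitrile imine, and this calculation does not show it to beat the other, ring closure to a 4H-pyrazole.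

The reactant is a neutral molecule drawn with separated charges: N10 bears the positive charge, N5 the negative one, and C9 and N10 share a triple bond. N5 is joined by a single bond to C6, and C6 by a double bond to C4, which links the nitrile imine to the vinyl group. Six heavy atoms make up the chain of the shift, in the sequence C8, C4, C6, N5, N10, C9. H8 leaves C8 and passes to C9: H8-C8 breaks and H8-C9 forms. Between these two carbons the drawn bonds rearrange. C8-C4 rises to a double bond, C4-C6 drops to a single bond, C6-N5 rises to a double bond, and N10-C9 goes from the triple bond of the reactant to a double bond. The product carries no charges as drawn. C8 is now a methylene end on C4, and C9 bears the former H8 beside its methyl group.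

The barriers told here are electronic energies, all at B3LYP-D3(BJ)/def2-SVP; a solvent model enters by single points alone, on the geometries optimised in the gas phase; every barrier is taken from the reactant at its lowest located minimum. From the gas phase to a conductor-like polarizable continuum model of toluene this step's barrier goes from 22.1 kcal/mol to 21.7 kcal/mol: the change of medium shifts the barrier by -0.4 kcal/mol. Among the steps counted for the class, 99 in all, the median shift of the barrier is -0.3 kcal/mol; eight of ten lie between -0.5 kcal/mol and -0.1 kcal/mol; this step, itself counted, lies within that span. With a further step of the class in view, take 0.3 kcal/mol off its barrier in the gas phase to estimate the one in the conductor-like model of toluene; the margin on that is 0.2 kcal/mol, the farthest that the span runs from its median; that margin is on the change of medium alone; the margin of this class is larger than half of its median shift (0.2 kcal/mol against 0.3 kcal/mol): in eight of ten counted steps the barrier shifts the same way, by -0.5 kcal/mol at one end and -0.1 kcal/mol at the other, so the class gives the direction and not the size. With this step's own numbers the rule reads 22.1 kcal/mol less 0.3 kcal/mol, or 21.8 kcal/mol; the calculation in the conductor-like model of toluene gives 21.7 kcal/mol, so that 0.1 kcal/mol lies between the two, inside the margin; the barrier in the gas phase, left as it is, lies 0.4 kcal/mol from the value computed in the conductor-like model of toluene.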